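How close can somebody come to the barrier and the transition state of this step with nothing but the structures in hand?

Let us begin with what the forecaster could see, and what it could not. It could see the drawn structures, the bonds that change, the level, the medium and the question asked. It could see no number of the calculation. The step as drawn is `CC/[CH:6]=[N+:4](\C)[CH2-:9].CO[C:1]#[C:8]C>>CC[C@@H:6]1[N:4](C)[CH2:9][C:8](C)=[C:1]1OC`.

As drawn, from left to right, this step is a 1,3-dipolar cycloaddition of an azomethine ylide to an alkyne.

Partner A is `[CH2-:9]/[N+:4](C)=[CH:6]/CC`, which bears N4, C6 and C9, and partner B is `C[C:8]#[C:1]OC`, which bears C1 and C8. Read the drawing atom by atom. In partner A, C6 carries an ethyl group and one hydrogen, N4 carries a methyl group and a positive formal charge, and C9 is a methylene end with a negative formal charge. In partner B, C1 carries a methoxy group and C8 carries a methyl group. Two bonds form, C6-C1 and C9-C8, and a five-membered ring closes. As drawn, C6-N4 drops to a single bond and the triple bond C1-C8 becomes a double bond.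

Now follow the forecaster's reasoning. The forecaster reasoned that partner A would be a strong donor with a high occupied frontier orbital. It reasoned that the oxygen lone pair would push electron density into the triple bond and leave partner B a poor acceptor. The forecaster judged the pairing mismatched, and it expected a barrier above that for the same partner A with an activated acceptor. Bending the alkyne at its reacting carbons should add a little to the climb. The reactivity of partner A should pull the other way. The forecaster inferred one figure for the barrier from this balance.

The forecaster expected the two forming bonds to be unequal. It reasoned that C9 and C8 would meet easily, so C9-C8 should be the shorter distance. It argued that the groups on C6 and C1 would stand in the way of the approach, and that the oxygen lone pair would resist bond formation, so C6-C1 should be the longer distance. The forecaster expected a central transition state, between reactants and product.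

Now to the calculation, and to the height of the climb. What follows is free energy (harmonic, 1 atm) at ωB97M-V/def2-TZVP on geometries from B3LYP-D3(BJ)/def2-SVP in the gas phase, with each barrier counted from the complex of the two partners, wherever nothing else is named. Level after level on the same structures (the saddle point and the minima on both sides, from B3LYP-D3(BJ)/def2-SVP), the barrier in free energy (harmonic, 1 atm) above the complex of the two partners in the gas phase reads 6.6 kcal/mol at B3LYP-D3(BJ)/def2-SVP, 6.0 kcal/mol at B3LYP-D3(BJ)/6-31G(d), 5.8 kcal/mol at PBE0-D3(BJ)/def2-SVP, 9.0 kcal/mol at ωB97X-D/def2-TZVP and 7.4 kcal/mol at ωB97M-V/def2-TZVP. The blind forecast of 15.0 kcal/mol for the barrier in free energy (harmonic, 1 atm) above the complex of the two partners at ωB97M-V/def2-TZVP//B3LYP-D3(BJ)/def2-SVP in the gas phase was 7.6 kcal/mol too high. The whole step comes with a reaction energy of -79.5 kcal/mol between the minima at the two ends of the path, in free energy (harmonic, 1 atm) at ωB97M-V/def2-TZVP//B3LYP-D3(BJ)/def2-SVP in the gas phase.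

What does reaching the saddle point cost each partner? The electronic distortion energy of partner A at B3LYP-D3(BJ)/def2-SVP in the gas phase, 2.3 kcal/mol, is smaller than that of partner B, 5.8 kcal/mol. Against this stands an electronic interaction energy of -11.1 kcal/mol between the two distorted partners at the transition state at B3LYP-D3(BJ)/def2-SVP in the gas phase.

Now the geometry, beginning at the carbon that carries the ethyl group. The optimised structure has a C6-C1 distance of 2.52 Å at the transition state. The forecast of 2.38 Å for C6-C1 was 0.14 Å too short, which counts as a hit. The methylene end comes now. The same structure has a C9-C8 distance of 2.74 Å. The forecast of 2.18 Å for C9-C8 was 0.56 Å too short. Set side by side, C9-C8 at the transition state, 2.74 Å, is longer than C6-C1, 2.52 Å. The forecast that C9-C8 would be the shorter distance does not hold. The new ring in the product has a C6-C1 distance of 1.53 Å at the product end of the path and a C9-C8 distance of 1.53 Å.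

How far have the bonds come at the saddle point? Bond orders are Wiberg bond orders in the IAO basis and charges are IAO charges, at B3LYP-D3(BJ)/def2-SVP. Among the bonds the partners bring along, the calculation has C6-N4 with a bond order of 1.35 at the transition state, C9-N4 with a bond order of 1.35 and C1-C8 with a bond order of 2.55. For the new bonds, C6-C1 stands at 14% of its change in bond order, and C9-C8 stands at 12% of its change in bond order. C6-C1 and C9-C8 are about equally far along at the transition state, with a synchronicity of 0.93 at the transition state. The path has a single stage. On average the two forming bonds stand at 13% of their change in bond order at the transition state. The blind forecast that the transition state would be central does not hold: this is an early transition state.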